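Which bonds change in the step `C[C:2]1=CC[CH:6]=[C:7](C)[O:8]1>>C[C:2]1=CC[CH:6]1[C:7](C)=[O:8]`, and how high is its barrier in two kinds of calculation? A methyl group sits on C2 and another on C7, and O8 stands between these two carbons. This step is classed by the bonds that change in it: a carbon-carbon bond forms, a carbon-oxygen bond breaks, a carbon-oxygen single bond becomes a double bond and a carbon-carbon double bond becomes a single bond; the other members are steps that start from one molecule, taken from a public data set and computed anew, that share this pattern. Membership goes by the changing bonds and by which of them share an atom, not by what else the molecule bears; the largest member has 10 non-hydrogen atoms. The reactant is a six-membered ring of five carbons and one oxygen: O8 links C2 and C7, C2 bears a double bond to a ring carbon with one hydrogen, C7 bears a double bond to C6, and a methylene group joins that ring carbon to C6. C6 carries one hydrogen. C2 and C6 share no bond in the reactant, and two ring atoms lie between them on either side. In the step, C2-C6 forms and C2-O8 breaks. C7-O8 rises to a double bond, and C7-C6 drops to a single bond. The product is a cyclobutene, closed by the new bond between C2 and C6. C6 now bears one hydrogen and an acetyl group, built from C7, O8 and the methyl group on C7, and O8 is a carbonyl oxygen.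

Geometries from B3LYP-D3(BJ)/def2-SVP; on them electronic energies in the gas phase, barriers from the minimum at the reactant end of the path. From B3LYP/def2-SVP to B3LYP-D3(BJ)/def2-SVP this step's barrier goes from 86.9 kcal/mol to 86.3 kcal/mol: by -0.6 kcal/mol. Of its class 82 steps are computed alike: for them that move has a median of -0.6 kcal/mol, and eight of ten lie between -1.8 kcal/mol and -0.1 kcal/mol: this step lies inside that span. Here the allowance outweighs the class's median move, -0.6 kcal/mol; what carries over to a next step computed alike is the barrier at B3LYP/def2-SVP plus the class's median, with an allowance of 1.2 kcal/mol, as an estimate of the barrier at B3LYP-D3(BJ)/def2-SVP: in the class itself that held for eight of ten or more of the steps. This step's own barriers, 86.9 kcal/mol at B3LYP/def2-SVP and 86.3 kcal/mol at B3LYP-D3(BJ)/def2-SVP, differ by 0.6 kcal/mol; once the median is added the distance is 0.0 kcal/mol (the sum: 86.3 kcal/mol): within the allowance. The 82 steps counted include this step.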